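`C/[N:3]=[N+:7](\C)[N-:4]c1ccc(Br)cc1.Br[C:2]#[CH:9]>>C[N:3]1[N:7](C)[N:4](c2ccc(Br)cc2)[C:2](Br)=[CH:9]1`

`C/[N:3]=[N+:7](\C)[N-:4]c1ccc(Br)cc1.Cl[C:2]#[CH:9]>>C[N:3]1[N:7](C)[N:4](c2ccc(Br)cc2)[C:2](Cl)=[CH:9]1`

Taken from left to right as drawn, the one reaction is a 1,3-dipolar cycloaddition of an azimine to an alkyne and so is the other.

Both reactions begin from one molecule, the azimine, a chain of three nitrogens in which N3 bears a methyl group and a double bond to N7, N7 bears a methyl group and a formal positive charge, and N4 bears a formal negative charge and a para-bromophenyl group. It is the left-hand partner in the bromo member and in the chloro member alike. The second molecule on the left-hand side is a terminal alkyne: C2 and C9 are joined by a triple bond, and C9 bears hydrogen. On the right-hand side of each reaction stands one molecule, a five-membered ring of N3, N7, N4, C2 and C9. Two bonds form, in the same way in both members: N3-C9 and N4-C2. N3-N7 drops to a single bond, and C9-C2 drops from a triple to a double bond. The formal charges on N7 and N4 are gone from the drawn product. The one group that is changed is the halogen on C2: a bromine atom in the bromo member, a chlorine atom in the chloro member. It stands on C2, an atom whose bonds change, on both sides: on the left-hand side C2 is one end of the triple bond, on the right-hand side a ring carbon joined to N4 and double-bonded to C9.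

The structures of reactants and products were optimised once, at B3LYP-D3(BJ)/def2-SVP, and both levels use them; two reaction energies within 1.0 kcal/mol of each other are too close to call; otherwise the more negative one is named as the lower; neither the kind of energy nor the medium changes: each number is an electronic reaction energy in the gas phase; for both members the reaction energy is taken between the separate, relaxed molecules of the two sides, right-hand side less left-hand side.

At B3LYP/def2-SVP the reaction energy of the bromo member is -49.5 kcal/mol and that of the chloro member -50.6 kcal/mol; the difference comes to 1.1 kcal/mol, and the lower value belongs to the chloro member.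

The bromo member's reaction energy at B3LYP-D3(BJ)/def2-SVP amounts to -58.6 kcal/mol, the chloro member's to -59.1 kcal/mol; neither is named as the lower, since 0.5 kcal/mol is too close to call.

The chloro member's reaction energy less the bromo member's equals the energy of an exchange on paper, in which the chloro member's reaction runs forwards and the bromo member's backwards.

As the level changes, the bromo member's reaction energy shifts by -9.1 kcal/mol, the chloro member's by -8.5 kcal/mol; with its sign, the difference is -1.1 kcal/mol before and -0.5 kcal/mol after the change, 0.6 kcal/mol apart.

Within the class (570 counted pairs from 377 reactions), 0.4 kcal/mol is the median size of a difference's change, 8.0 kcal/mol that of a reaction energy's shift; in eight pairs out of ten the change is 0.9 kcal/mol or less; ranking is possible at B3LYP/def2-SVP for 460 pairs: at B3LYP-D3(BJ)/def2-SVP the ranking comes out the same in 424, opposite in none, too close to call in 36; that count includes this pair.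

If a further pair from the class is to be judged, the difference at B3LYP/def2-SVP serves as the estimate at B3LYP-D3(BJ)/def2-SVP, to within 0.9 kcal/mol eight times out of ten; the lower member stays the lower in 424 of 460 pairs that can be ranked; the 0.4 kcal/mol of a difference compares with 8.0 kcal/mol for a reaction energy on its own: at least double; the 0.9 kcal/mol reflects how the differences scatter, not how accurate either level is.

This pair: a change of 0.6 kcal/mol in the difference, within the 0.9 kcal/mol that covers eight pairs in ten; at B3LYP/def2-SVP the lower reaction energy belongs to the chloro member; at B3LYP-D3(BJ)/def2-SVP the call is too close.

How often such an estimate holds was counted on some computed cases of the class; for further cases it may hold less often.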